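Question: how does `CON(C)NN=O` split into `CON=O` and `[H]/N=N\C` in one step, how high is the barrier, and what does the transition state look like?

The forecaster could see the drawn structures, the list of bonds that change, the level of theory and the medium. It could see no energy, no length and no bond order from the calculation. The labelled reaction is `C[O:3][N:2](C)[NH:8][N:4]=O>>C[O:3][N:4]=O.[H]/[N:8]=[N:2]\C`. In the reactant the methoxy oxygen O3 sits on N2, N2 is bonded to N8, and N8 carries the nitroso nitrogen N4. O3-N4 forms, N2-O3 breaks and N8-N4 breaks. The atoms O3, N2, N8 and N4 make up the ring of four reacting atoms.

The forecaster reasoned that a four-centre array would normally be costly, because the migrating group should have to bridge two centres with poor overlap. It thought that both breaking bonds should be weak. The forecaster argued that N2-O3 would suffer from repulsion between the lone pairs on its two atoms. It reasoned that N8-N4 would be weakened in the same way (a mistake, since the N8 lone pair is conjugated with the nitroso group and gives this bond partial double-bond character), and that the nitroso nitrogen would prefer to share double-bond character with its own oxygen. The lone pair on N8 was expected to push electron density toward N2 while O3 departs. The forecaster concluded that the barrier should come below that of an ordinary four-centre rearrangement. Both breaking bonds were expected to be stretched beyond their normal lengths but still partly intact at the saddle point. The forecaster judged that bond breaking and bond making would be balanced, so the transition state should lie midway along the path.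

Now the geometry. The optimised reactant has an N8-N4 distance of 1.34 Å at the reactant end of the path, and the saddle point has an N8-N4 distance of 1.88 Å at the transition state. For this nitrogen-nitrogen bond, the forecast of 1.75 Å for N8-N4 came out 0.13 Å too short, which counts as a hit. The other breaking bond starts from an N2-O3 distance of 1.43 Å at the reactant end of the path and reaches an N2-O3 distance of 1.95 Å at the transition state. The forecast of 1.85 Å for N2-O3 came out 0.10 Å too short, which counts as a hit. The new bond is found with an O3-N4 distance of 2.11 Å, against an O3-N4 distance of 1.40 Å at the product end of the path. The saddle point carries a single imaginary frequency of 349i cm-1, and N2-O3 makes up 55% of the stretching of the three forming and breaking bonds in the imaginary mode.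

Next comes how far each bond has come. Here by bond order is meant the Wiberg bond order in the IAO basis, by charge the IAO charge, at B3LYP-D3(BJ)/def2-SVP. In the calculation N8-N4 stands at 59% of its change in bond order at the transition state, and N2-O3 stands at 58% of its change in bond order. For the forming bond, O3-N4 stands at 31% of its change in bond order. Bond breaking thus runs ahead of bond making, where the forecaster had expected the two to be balanced. Over the whole set, the three forming and breaking bonds have made 49% of their change in bond order on average. On the place of the saddle point along the path, the blind forecast that the transition state would be central holds: the saddle point is central.

That leaves the energy. A word on conventions: energies are given in electronic energy at ωB97M-V/def2-TZVP//B3LYP-D3(BJ)/def2-SVP in the gas phase, unless something else is named, and a barrier is counted from the minimum at the reactant end of the path. The products lie at a reaction energy in electronic energy between the minima at the two ends of the path at ωB97M-V/def2-TZVP//B3LYP-D3(BJ)/def2-SVP in the gas phase that comes to -4.0 kcal/mol. The climb to the four-membered saddle point comes out as a 49.7 kcal/mol barrier in electronic energy above the minimum at the reactant end of the path at ωB97M-V/def2-TZVP//B3LYP-D3(BJ)/def2-SVP in the gas phase. As to this height, the blind forecast of 31.0 kcal/mol for the barrier in electronic energy above the minimum at the reactant end of the path at ωB97M-V/def2-TZVP//B3LYP-D3(BJ)/def2-SVP in the gas phase came out 18.7 kcal/mol too low.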